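`CCC(=O)[N-:5][N+:1](C)=[CH2:4].C[C:6]#[C:7]CO>>CCC(=O)[N:5]1[N:1](C)[CH2:4][C:7](CO)=[C:6]1C`

`CCC(=O)[N-:5][N+:1](C)=[CH2:4].CS[C:7]#[C:6]C>>CCC(=O)[N:5]1[N:1](C)[CH2:4][C:7](SC)=[C:6]1C`

One class holds both reactions shown: taken from left to right as drawn, either one is a 1,3-dipolar cycloaddition of an azomethine imine to an alkyne.

The hydroxymethyl member and the methylthio member have the same azomethine imine on the left-hand side: N5 carries the propanoyl group and a formal negative charge, and it is bonded to N1, which carries a methyl group and a formal positive charge and is double-bonded to the methylene carbon C4. The second molecule on each left-hand side is an alkyne with the triple bond C7-C6 and a methyl group on C6. Each right-hand side is one molecule with a five-membered ring. The ring runs through N5, N1, C4, C7 and C6, and it closes through two new bonds, C4-C7 and N5-C6. No pair of atoms bonded on the left-hand side is unbonded on the right-hand side. C4-N1 drops to a single bond, C7-C6 is a double bond on the right-hand side, and the formal charges on N1 and N5 are gone. The one group that is changed is the group on C7: a hydroxymethyl group, bonded through its carbon, in the hydroxymethyl member, and a methylthio group, bonded through its sulfur, in the methylthio member. On both sides of each reaction this group sits directly on C7, an atom whose bonds change.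

Reaction energies are ranked with their signs, the more negative being the lower, and not ranked at 1.0 kcal/mol or less apart; a reaction energy is, for both members, the difference between the separate, relaxed molecules of the two sides, left-hand side subtracted from right-hand side; neither the kind of energy nor the level changes: each number is an electronic reaction energy at B3LYP-D3(BJ)/def2-SVP; the four numbers rest on the structures optimised in the gas phase.

In the gas phase the hydroxymethyl member shows a reaction energy of -65.2 kcal/mol, the methylthio member one of -64.3 kcal/mol: a difference of 0.9 kcal/mol, too close to call.

The hydroxymethyl member has a reaction energy of -60.3 kcal/mol in a conductor-like polarizable continuum model of acetonitrile, the methylthio member one of -59.2 kcal/mol; the hydroxymethyl member's reaction energy is the lower of the two, by 1.1 kcal/mol.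

Run the methylthio member's reaction forwards and the hydroxymethyl member's backwards, on paper: the energy of that exchange is the methylthio member's reaction energy less the hydroxymethyl member's.

The step from the gas phase to the conductor-like model of acetonitrile changes the reaction energy of the hydroxymethyl member by +4.9 kcal/mol and that of the methylthio member by +5.1 kcal/mol; with its sign, the difference is +0.9 kcal/mol before and +1.1 kcal/mol after the change, 0.2 kcal/mol apart.

For this class the count runs over 79 pairs, which draw on 92 reactions: signs aside, the median is 5.1 kcal/mol for a reaction energy's shift and 0.7 kcal/mol for a difference's change, and 1.6 kcal/mol bounds the change in eight pairs out of ten; of 55 pairs with a lower member in the gas phase, that member is still the lower in the conductor-like model of acetonitrile in 52, the other one in none, and the call is too close in 3; the pairs counted for the class include this pair.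

If a pair is a new one of this class, the difference in the conductor-like model of acetonitrile can be put equal to the one in the gas phase, a rule that is off by 1.6 kcal/mol or less eight times out of ten; the lower member stays the lower in 52 of 55 pairs that can be ranked; a difference changes by 0.7 kcal/mol in the median, a reaction energy on its own shifts by 5.1 kcal/mol: at least twice as much; agreement between the two settings is counted; the accuracy of the continuum model is a separate matter.

Held against that rule, this pair's difference changes by 0.2 kcal/mol, within the rule's 1.6 kcal/mol; no ranking can be given in the gas phase; in the conductor-like model of acetonitrile the hydroxymethyl member is the lower.

How often such an estimate holds was counted on some computed cases of the class; for further cases it may hold less often.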